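`[CuH:3]<-1(<-[CH2:2]=[CH:1]1COC[C@H]1CN(CC[C@@H]1c1ccc(Cl)cc1)C)<-[C:4]1N(c2c(C)cc(cc2C)C)CCN1c1c(cc(cc1C)C)C`

Next to the metal sit the hydride H3, the alkene carbons C1 and C2, and the carbon C4. The step to be read is this: `[CuH:3]<-1(<-[CH2:2]=[CH:1]1COC[C@H]1CN(CC[C@@H]1c1ccc(Cl)cc1)C)<-[C:4]1N(c2c(C)cc(cc2C)C)CCN1c1c(cc(cc1C)C)C>>[Cu:3](<-[C:4]1N(c2c(cc(cc2C)C)C)CCN1c1c(cc(C)cc1C)C)[C@H:1]([CH3:2])COC[C@@H]1[C@H](CCN(C1)C)c1ccc(cc1)Cl`. Arrows mark atoms through which ligands lend electrons to the metal, and arrows from neighbouring carbons stand together for one side-on hold. The ligands of Cu3 at the start include a dimesityl imidazolidinylidene carbene, with C4 in a five-membered ring between two nitrogens. The alkene end C2 carries two hydrogens, and C1 carries one hydrogen and a chain that runs through an ether oxygen to a six-membered nitrogen ring, which bears a methyl group on nitrogen and a chlorophenyl group. The step is the shift of a hydride from copper to the end carbon of a bound alkene. By the drawing, C2-H3 forms, and Cu3-H3 and Cu3-C2 break. In the end drawing C1 is bonded to Cu3, and C2 has become a methyl group.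

The drawing leaves three questions. Which end of the alkene takes the hydride? The drawing set the direction of addition, the calculation did not find it, and the direction that puts Cu3 on C2 is not told here. Does another group of the molecule take the hydride first? Whether the hydride would take another group of the molecule first was not examined. Which spin state applies? All three points were computed with paired spins, as a singlet.

Behind structures and energies stands OrbMol v2, a neural network potential; OrbMol v2 was fitted to ωB97M-V/def2-TZVPD, and a small network trained at this level on like steps corrected both geometries and energies. We turn now to the shape. Cu3-H3 moves from 1.57 Å at the outset to 1.60 Å at the top, and C2-H3 is 1.58 Å at the top. Cu3-C2 is 2.03 Å both at the outset and at the top. C1-C2 goes from 1.38 Å at the outset to 1.45 Å at the top, and Cu3-C4 comes to 1.90 Å at the top. No bond lengths are given for the end, as too few were checked.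

Barriers count from the starting form, as gas-phase electronic energy. The step has a 15.2 kcal/mol barrier. The path began from a single initial conformer. Counted from the start, the final form is 17.5 kcal/mol lower. The same top gives an activation barrier of 32.7 kcal/mol for the way back. Zero-point energy is left out of the electronic energies, and a hydrogen moves in this step.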